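What the forecaster could see was the reaction as drawn, `C1CC(/[CH:2]=[CH:6]/[O:4][CH2:3][C:9]#[CH:7])C1>>C1CC([C@H:2]([CH:7]=[C:9]=[CH2:3])[CH:6]=[O:4])C1`, together with the bonds that change, and no number from any calculation.

As drawn, from left to right, this step is a propargyl Claisen-type [3,3]-sigmatropic rearrangement to an allene.

In the reactant a cyclobutyl ring of four carbons sits on C2, C2 is double-bonded to C6, C6 carries O4, and O4 is joined to C3, whose neighbour C9 is triple-bonded to C7. In the product C2 is bonded to C7, C6 and O4 make up the aldehyde, and C7, C9 and C3 make up the allene. C2-C7 forms and O4-C3 breaks. C6-O4 gains double-bond character, C2-C6 drops to a single bond, C9-C7 drops to a double bond, and C3-C9 rises to a double bond. At the transition state the reacting atoms C2, C6, O4, C3, C9 and C7 form a ring of six atoms.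

The forecaster reasoned that the cyclobutyl group would act as a plain alkyl substituent on C2, and that it should perturb the barrier only slightly. The forecaster judged the barrier from rearrangements of such ethers. The forecaster reasoned that the linear alkyne carbons would make the forming bond reach further. That should keep C2-C7 long at the transition state, and O4-C3 should already be substantially stretched. C2-C7 was expected to be the longer of the two distances. The forecaster expected bond breaking and bond forming to develop together, and that would make the transition state central.

The energies come next. Barriers are counted from the minimum at the reactant end of the path; unless something else is named they are given in electronic energy, in the gas phase, at ωB97M-V/def2-TZVP//B3LYP-D3(BJ)/def2-SVP. The climb in the calculation comes out as a barrier of 30.1 kcal/mol in electronic energy above the minimum at the reactant end of the path at ωB97M-V/def2-TZVP//B3LYP-D3(BJ)/def2-SVP in the gas phase. The blind forecast of 31.0 kcal/mol for the barrier in electronic energy above the minimum at the reactant end of the path at ωB97M-V/def2-TZVP//B3LYP-D3(BJ)/def2-SVP in the gas phase lies 0.9 kcal/mol over the calculated value and counts as a hit. For the whole step there is a reaction energy in electronic energy between the minima at the two ends of the path at ωB97M-V/def2-TZVP//B3LYP-D3(BJ)/def2-SVP in the gas phase that comes to -23.0 kcal/mol.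

The geometry of the saddle point is the next question. The new bond comes to a C2-C7 distance of 1.51 Å at the product end of the path, and the saddle point shows a C2-C7 distance of 2.19 Å at the transition state. The forecast of 2.25 Å for C2-C7 is 0.06 Å longer than the calculated value and counts as a hit. For the carbon-oxygen bond the reactant end has an O4-C3 distance of 1.41 Å at the reactant end of the path, and the saddle point shows an O4-C3 distance of 1.79 Å at the transition state. The forecast of 1.95 Å for O4-C3 is 0.16 Å longer than the calculated value.

The path runs in one stage. The motion across the saddle point has a single imaginary frequency of 517i cm-1. C2-C7 makes up 35% of the stretching of the two forming and breaking bonds in the imaginary mode, and O4-C3 makes up 65% of the stretching of the two forming and breaking bonds in the imaginary mode.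

How far the bonds have come is a matter of their electronic structure. By bond order is meant the Wiberg bond order in the IAO basis, by charge the IAO charge, at B3LYP-D3(BJ)/def2-SVP. The optimised structure has a C2-C7 bond order of 0.33 at the transition state and an O4-C3 bond order of 0.53. Elsewhere in the ring stand a C6-O4 bond order of 1.35 and a C3-C9 bond order of 1.35. The ring also holds a C2-C6 bond order of 1.47 and a C9-C7 bond order of 2.44. At the oxygen end of the breaking bond the calculation pairs a charge of -0.33 e on O4 at the reactant end of the path with a charge of -0.39 e on O4 at the transition state. At the carbon end stands a charge of -0.05 e on C3 at the reactant end of the path, paired with a charge of -0.12 e on C3 at the transition state. C2-C7 stands at 34% of its change in bond order, and O4-C3 stands at 44% of its change in bond order. The two forming and breaking bonds have made 39% of their change in bond order on average, with a synchronicity of 0.86 at the transition state. The blind forecast that the transition state would be central does not hold: the transition state is early.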